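`O=[N+]([O-])/[C:9](=[CH:8]/[CH:4]=[CH2:7])[CH:5]=[CH2:6]>>O=[N+]([O-])[C:9]1=[CH:5][CH2:6][CH2:7][CH:4]=[CH:8]1`

`CC(=O)c1ccc(/[C:9](=[CH:8]/[CH:4]=[CH2:7])[CH:5]=[CH2:6])cc1>>CC(=O)c1ccc([C:9]2=[CH:5][CH2:6][CH2:7][CH:4]=[CH:8]2)cc1`

The two reactions drawn here belong to one class: read from left to right, each is a 6 pi electrocyclic ring closure.

The single change between the two structures is the group on C9: in the nitro member a nitro group, bonded through nitrogen, and in the 4-acetylphenyl member a benzene ring, bonded through one ring carbon and carrying an acetyl group on the ring carbon opposite. Apart from that group, both reactants are the same open chain of six carbons, running C7, C4, C8, C9, C5, C6, with three double bonds: C7-C4, C8-C9 and C5-C6. C7 and C6 are methylene ends, and C4 and C5 stand cis across C8-C9 as drawn. In both reactions the two chain ends join: C7-C6 forms, and no drawn bond breaks. C7-C4, C8-C9 and C5-C6 each drop to a single bond, while C4-C8 and C9-C5 each rise to a double bond. C9, the carbon that bears the changed group, is an interior atom of the chain. It takes no part in C7-C6, it stands next to C5, and C5 stands next to C6. Two of the bonds of C9 within the chain change as drawn, and its bond to the group stays single. Each product is a six-membered carbon ring with two conjugated double bonds and two adjacent ring methylene groups, and it carries the group of its member on a carbon of one double bond.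

The zero of both barriers is the reactant at its lowest located minimum; a gap is called only where it is larger than 1.0 kcal/mol; electronic energy and the gas phase apply to every barrier here; one set of geometries, from B3LYP-D3(BJ)/def2-SVP, serves both levels.

At B3LYP-D3(BJ)/def2-SVP one finds a barrier of 23.7 kcal/mol for the nitro member and of 26.6 kcal/mol for the 4-acetylphenyl member, a gap of 2.9 kcal/mol with the nitro member as the lower.

For the nitro member the barrier at ωB97M-V/def2-TZVP is 25.4 kcal/mol, for the 4-acetylphenyl member it is 29.2 kcal/mol; the nitro member's is the lower by 3.8 kcal/mol.

The change from B3LYP-D3(BJ)/def2-SVP to ωB97M-V/def2-TZVP moves the nitro member's barrier by +1.7 kcal/mol and the 4-acetylphenyl member's by +2.6 kcal/mol; with its sign, as the 4-acetylphenyl member's barrier less the nitro member's, the gap reads +2.9 kcal/mol and then +3.8 kcal/mol: a move of 0.9 kcal/mol.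

With 146 pairs of 97 reactions of this class counted, the same change of level moves a barrier by 2.4 kcal/mol in the median and a pair's gap by 0.6 kcal/mol, sizes without sign; eight of ten gaps move by 1.2 kcal/mol or less; where the gap is called at B3LYP-D3(BJ)/def2-SVP, in 92 pairs, the order holds at ωB97M-V/def2-TZVP in 54, turns in none and is too close to call in 38; the class's count takes in this pair too.

As for a further pair of this class, the gap at B3LYP-D3(BJ)/def2-SVP stands for the gap at ωB97M-V/def2-TZVP, give or take 1.2 kcal/mol in eight cases of ten; against a gap's 0.6 kcal/mol, a barrier's own median move is 2.4 kcal/mol: twice as much or more; none of these numbers says how accurate either level is.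

With 0.9 kcal/mol, the move of this pair's gap lies within the allowance of 1.2 kcal/mol; the order of the two holds, with the nitro member the lower at B3LYP-D3(BJ)/def2-SVP as at ωB97M-V/def2-TZVP.

How often such an estimate holds was counted on some computed cases of the class; for further cases it may hold less often.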